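Across `CC(C)[N+:6]([BH-:5](C)C)=[CH2:1]>>CC(C)[N:6]([B:5](C)C)[CH3:1]`, H5-C1 forms. B5-H5 breaks in the same step. As drawn, from left to right, this step is a hydride shift from boron to carbon in the Lewis adduct of a borane and an imine. The step starts from the Lewis adduct of the borane and the imine, and the B-N bond stays; the saddle point and the path are computed here for that adduct alone, in the gas phase.

On the left of the drawing, C1 is a methylene end joined by a double bond to N6, which also bears an isopropyl group and B5. B5 bears two methyl groups and H5. The formal charges stand on N6, positive, and on B5, negative. On the right these charges are absent, C1 is a methyl group on N6, and C1-N6 drops to a single bond. H5 has to travel from B5 to C1, two atoms that are both bonded to N6. How long are the two bonds to H5 at the saddle point, and how far has each changed there?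

The optimised saddle point has H5-C1 at 1.88 Å and B5-H5 at 1.28 Å at the transition state. For scale, the ends of the path supply a B5-H5 distance of 1.23 Å at the reactant end of the path and an H5-C1 distance of 1.09 Å at the product end of the path. In what follows, by bond order is meant the Wiberg bond order in the IAO basis, by charge the IAO charge, at B3LYP-D3(BJ)/def2-SVP. The calculation finds H5-C1 with a bond order of 0.12 at the transition state and B5-H5 with a bond order of 0.74. As a share of the whole change, H5-C1 stands at 13% of its change in bond order, and B5-H5 stands at 21% of its change in bond order. On average the two forming and breaking bonds stand at 17% of their change in bond order, and this is an early transition state.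

What of the two bonds to N6? The same structure carries C1-N6 with a bond order of 1.51 at the transition state and B5-N6 with a bond order of 0.59.

And the charges on the two atoms that exchange H5? The calculation places B5 with a charge of -0.02 e at the reactant end of the path and C1 with a charge of -0.08 e. Against these stand B5 with a charge of 0.08 e at the transition state and C1 with a charge of -0.01 e. Along the path the bonds change in one stage.

How high is the climb, and where does the step end? Unless the sentence names something else, read every energy as electronic energy at PBE0-D3(BJ)/def2-TZVP on geometries from B3LYP-D3(BJ)/def2-SVP in the gas phase and every barrier as measured from the reactant at its lowest located minimum. Over this step the calculation arrives at a barrier that comes to 27.0 kcal/mol in electronic energy above the reactant at its lowest located minimum at PBE0-D3(BJ)/def2-TZVP//B3LYP-D3(BJ)/def2-SVP in the gas phase. The step closes with a reaction energy of -33.9 kcal/mol in electronic energy between the reactant and the product, each at its lowest located minimum at PBE0-D3(BJ)/def2-TZVP//B3LYP-D3(BJ)/def2-SVP in the gas phase.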